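Which bonds have to be made and broken in `C/[N:6]=[C:8](\C)[O:5][c:9]1ccc(C(=O)C(F)(F)F)cc1>>C[N:6]([C:8](C)=[O:5])[c:9]1ccc(C(=O)C(F)(F)F)cc1`? C9-N6 forms and C9-O5 breaks, and these are the two bonds that appear or vanish. In the same step, O5-C8 rises to a double bond and C8-N6 drops to a single bond.

What does the starting structure hold? C8 carries a methyl group, is double-bonded to N6 and is single-bonded to O5. N6 carries a methyl group of its own. O5 joins C8 to C9, a carbon of the benzene ring.

What else does that ring carry? A trifluoroacetyl group stands para to C9, a ketone carbonyl with a trifluoromethyl group on it. This group appears unchanged on both sides of the arrow, and none of its bonds is among those that change.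

What, then, is the product? The ring, attached through C9, has passed from O5 to N6. N6 carries three carbons in the product: its methyl group, C8 and C9. C8 keeps its methyl group and has O5 as a carbonyl oxygen. The imidate has become a tertiary amide.

Does the step need an outside partner? The arrow shows one molecule on each side, and the two structures are isomers, so the aryl group is transferred within the molecule. Nothing is added and nothing is lost.

How high is the saddle point between these two structures?

Energies are electronic, at B3LYP-D3(BJ)/def2-SVP; the barrier is counted from the minimum at the reactant end of the path; each number in a solvent rests on single points at the gas-phase geometries and is set against the gas phase; 0.5 kcal/mol or less counts as about the same. The calculation finds for this transfer of the aryl group a barrier of 34.4 kcal/mol in the gas phase.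

With the conductor-like model, acetonitrile lowers the barrier by 6.0 kcal/mol; toluene lowers it by 3.1 kcal/mol. With SMD, acetonitrile lowers the barrier by 6.4 kcal/mol; toluene lowers it by 3.4 kcal/mol. Which of the two continuum models is used, the conductor-like one or SMD, moves the barrier by no more than 0.5 kcal/mol for either solvent.

By charge is meant the IAO charge. The labelled atoms are the imine nitrogen N6, the methyl-bearing carbon C8, the oxygen O5 and the ring carbon C9: at them C9-N6 forms, C9-O5 breaks, O5-C8 rises to a double bond and C8-N6 drops to a single bond. At the transition state the labelled atoms bear about as much charge, signs aside, as at the reactant end of the path. In every 100 steps computed alike whose labelled atoms bear about as much charge, signs aside, at the transition state, acetonitrile in the conductor-like model lowers the barrier in 51, raises it in 16 and leaves it about the same in 33: this step belongs to the 51 with the lower barrier; in SMD acetonitrile lowers this step's barrier.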